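Take the labelled drawing, `C[C@H:9]1[CH:5]=[C:2](CC#N)[CH2:6][S:1]1(=O)=O>>C/[CH:9]=[CH:5]/[C:2](CC#N)=[CH2:6].O=[S:1]=O`, and start with what sits on the reacting atoms. The reactant is a five-membered ring of four carbons and one sulfur. S1 is a sulfone sulfur with two double-bonded oxygens, and its two carbon neighbours are C9 and C6. C9 carries a methyl group and one hydrogen, and it is a stereocentre as drawn. C6 is a plain methylene. Between those two ring carbons stand C5 and C2, joined by the ring's one double bond. C5 bears a single hydrogen. C2 bears the cyanomethyl side chain, a methylene with the cyano group on its end, and so that chain stands right next to C6.

On the right of the arrow the ring is gone and there are two molecules. One is sulfur dioxide: S1 with the same two oxygens and no carbon neighbour. The other is an open chain with the carbons in the order C9, C5, C2, C6. So two bonds break in this one step, C9-S1 and C6-S1, and no new bond to sulfur appears. The carbon skeleton rearranges its double bonds: C9-C5 rises to a double bond, C2-C6 rises to a double bond, and C5-C2 drops to a single bond. The product is a diene. Its methyl group stays on C9, drawn trans across the C9-C5 double bond, and C9 is now an alkene carbon with no stereocentre left. C6 is a terminal methylene, and the cyanomethyl chain stays on C2.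

How high is the barrier to this loss of sulfur dioxide?

Energies are electronic, at B3LYP-D3(BJ)/def2-SVP; the barrier is counted from the minimum at the reactant end of the path; each number in a solvent rests on single points at the gas-phase geometries and is set against the gas phase; 0.5 kcal/mol or less counts as about the same.

The calculation gives this step a barrier of 19.3 kcal/mol in the gas phase.

The conductor-like model raises the barrier by 1.1 kcal/mol in acetonitrile and raises it by 0.6 kcal/mol in toluene.

SMD raises the barrier by 1.1 kcal/mol in acetonitrile and raises it by 0.5 kcal/mol in toluene: the second counts as about the same as in the gas phase.

For each solvent the two continuum models, the conductor-like one and SMD, give barriers within 0.5 kcal/mol of each other.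

Charges are IAO charges.

The labelled atoms are S1 and the carbons C9, C5, C2 and C6 as drawn: C9-S1 and C6-S1 break, C9-C5 and C2-C6 each rise to a double bond, and C5-C2 drops to a single bond.

Signs aside, the labelled atoms bear 0.59 e less charge at the transition state than at the reactant end of the path.

Of every 100 steps computed alike whose labelled atoms bear over 0.10 e less charge, signs aside, at the transition state, acetonitrile in the conductor-like model lowers the barrier in 31, leaves it about the same in 36 and raises it in 33: this step is one of the 33 with the higher barrier; in SMD acetonitrile raises this step's barrier. This step's gas-phase barrier is better taken from ωB97M-V/def2-TZVP, which on the same geometries gives 32.7 kcal/mol.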